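Student: How does dihydrogen add across this little chain, and where along the way does the energy peak?

Start with what is drawn. The larger partner is `CC(C)=NC=O`, with labels `C[C:7](C)=[N:9][CH:2]=[O:6]`. C7 carries two methyl groups and is doubly bonded to N9. N9 is singly bonded to C2, and C2 carries one hydrogen and a doubly bonded oxygen, O6. The four atoms C7, N9, C2 and O6 make a chain of alternating double and single bonds. The other partner is `[H][H]`, whose atoms are Ha and Hb. In the product, `C[CH:7](C)/[N:9]=[CH:2]\[OH:6]`, Hb sits on C7 and Ha sits on O6. Two bonds form, C7-Hb and O6-Ha, and Ha-Hb breaks. Inside the chain, C7-N9 drops to a single bond, C2-N9 rises to a double bond, and C2-O6 drops to a single bond. The reacting atoms close a ring of six atoms at the transition state.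

What would one expect from the structures alone? The forecaster pictured a single saddle point, and it expected no intermediate. The forecaster reasoned that the strong bond of dihydrogen has to be given up while the new bonds are only partly made, so the barrier should be costly. It thought that the oxygen end could take a proton-like hydrogen and the carbon end a hydride-like one, which should bring the cost below that of an all-carbon chain. The forecaster argued that the transfer of Ha to the oxygen should run ahead of the loss of the bond in dihydrogen. It expected the saddle point to lie near the middle of the path.

Now the path itself, from the reactant end. Two conventions come before any number: the level is B3LYP-D3(BJ)/def2-SVP in the gas phase and the energies are given in electronic energy, unless something else is named; a barrier is counted from the complex of the two partners; charges are IAO charges and bond orders are Wiberg bond orders in the IAO basis.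

Look at where the two hydrogen atoms stand relative to the chain ends: at 25% of the stretch of the path in which the bonds change the electronic energy at B3LYP-D3(BJ)/def2-SVP in the gas phase is 19.5 kcal/mol above the complex of the two partners, with C7-Hb at 2.02 Å (bond order 0.06), O6-Ha at 1.69 Å (0.11), Ha-Hb at 0.79 Å (0.83).

The top of the profile comes next. The calculation finds a 25.6 kcal/mol barrier in electronic energy above the complex of the two partners at B3LYP-D3(BJ)/def2-SVP in the gas phase. On the same geometry, the second level gives a 29.8 kcal/mol barrier in electronic energy above the complex of the two partners at ωB97M-V/def2-TZVP//B3LYP-D3(BJ)/def2-SVP in the gas phase. On the height, the blind forecast of 40.0 kcal/mol for the barrier in electronic energy above the complex of the two partners at B3LYP-D3(BJ)/def2-SVP in the gas phase lies 14.4 kcal/mol over the calculated value.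

Where does that top lie? The transition state lies at 53% of the stretch of the path in which the bonds change. The blind forecast that the transition state would be central does not hold: judged by how far the bond changes have come, the transition state is early.

Beyond the top, look at the same three distances again, now on the product side: at 74% of the stretch of the path in which the bonds change the electronic energy at B3LYP-D3(BJ)/def2-SVP in the gas phase is 16.7 kcal/mol above the complex of the two partners, with C7-Hb at 1.48 Å (bond order 0.57), O6-Ha at 1.18 Å (0.58), Ha-Hb at 1.11 Å (0.25).

Do the bonds change in one go? Regarding the course of the path, the blind forecast that the path would run in one stage holds: along the path the bonds change in one stage. As to the sequence, the forecast that O6-Ha would change before Ha-Hb along the path is one that the bond orders above lean against: they put Ha-Hb ahead, though not by enough on every measure for a firm call.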